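For the step `C[C:4]#[N+:3][C-:5](C1CCCC1)[CH:6]=[CH2:9]>>C[C:4]1=[N:3][C:5](C2CCCC2)=[CH:6][CH2:9]1`, in which C4-C9 has to be made, how far along its path does the saddle point lie, and where does that place the step among others of its class?

As drawn, from left to right, this step is a 1,5-electrocyclisation of a C-vinyl nitrile ylide.

The bond to be made is C4-C9, a new bond between two carbons that are apart in the reactant. No bond has to be broken outright: every pair of atoms bonded in the reactant is still bonded in the product. What has to change besides is the order of bonds along the chain. C5-C6, a single bond as drawn in the reactant, rises to a double bond. C6-C9, a double bond as drawn in the reactant, drops to a single bond. The triple bond between carbon and nitrogen in the reactant stands as a double bond in the product.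

The reactant is an open chain that runs from C4 through N3 and C5 to C6 and on to C9. N3 stands between C4 and C5, bears a formal positive charge and holds no further group. C5 bears the formal negative charge, and the product is drawn with no formal charges at all.

At the reacting atoms, the groups are these. C4 bears a methyl group, and that group stays on C4 in the product, right next to the new bond. C5 bears a cyclopentyl group, attached through one of its ring carbons, and none of the bonds of that group stands among those that change. C6 bears one hydrogen, in the reactant and in the product alike. C9 is a methylene end of the vinyl group, with two hydrogens, and it keeps both of them, so no hydrogen changes its place in this step.

The product is a five-membered ring of four carbons and one nitrogen. The methyl group and the cyclopentyl group stand on the two ring carbons that flank the nitrogen.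

Energies are electronic, at B3LYP-D3(BJ)/def2-SVP in the gas phase, counted from the minimum at the reactant end of the path; how far a bond has come means the share made of its change in Wiberg bond order between the path's two ends. This step's barrier is 11.5 kcal/mol and its reaction energy -44.2 kcal/mol. The saddle point has C4-C9 at 2.45 Å (bond order 0.32). 24%: so far the forming bond has come at the saddle point; over 66 steps of the class, computed alike, the median is 25%, and the middle eight tenths run from 24% to 25%: this step lies at the lower edge of that span, within a point of its end. Halved at the median of their reaction energies, -42.9 kcal/mol, these steps show a median of 24% at the saddle points of the more downhill half and of 25% in the other half: within a point of each other: in this class the two halves do not part; this step is of the more downhill half. The 154 classes computed alike, cut in three by their median reaction energies: in the most downhill third (-108.0 kcal/mol to -35.0 kcal/mol) the classes' saddle points lie at a median of 26%, in the middle third at 39%, in the third at the uphill end (-10.0 kcal/mol to +38.3 kcal/mol) at 51%; this step's class, at -42.9 kcal/mol, is of the first third; for related steps textbooks know this direction, the more downhill the earlier the saddle point, as the Hammond postulate. On a next step of this step's class allow for one point to either side of the class's median: eight of ten or more of its steps lie within that. On the same geometries the more reliable ωB97M-V/def2-TZVP gives this step a reaction energy of -53.4 kcal/mol. At ωB97M-V/def2-TZVP the median reaction energy for this step's class would be about -51 kcal/mol in place of -42.9 kcal/mol.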